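`C/[C:5](=[N:2]/[CH:8]=[CH:9]\O)[CH2:7]C`

Let us start with the bonds. C7-C9 forms and C7-C5 breaks, and that is the whole of the making and breaking as drawn. We write the reactant as `C/[C:5](=[N:2]/[CH:8]=[CH:9]\O)[CH2:7]C` and the product as `C[C-:5]=[N+:2]=[CH:8][CH:9](O)[CH2:7]C`. In the reactant C7 is the methylene carbon of an ethyl group, and it is bonded to C5, the carbon that is double-bonded to N2. On the other side of N2 come C8 and then C9, and C9 carries the hydroxyl group. So the ethyl group leaves C5 and arrives at C9, four atoms along the chain. In the same step C9-C8 drops to a single bond, and C8-N2 rises to a double bond. In the product as drawn, C5 keeps only its methyl group and N2, with a formal negative charge on C5 and a formal positive charge on N2.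

Now we need a convention for the energies, and we write it in the corner of the board: barriers are counted from the minimum at the reactant end of the path; unless something else is named they are given in electronic energy, in the gas phase, at B3LYP-D3(BJ)/def2-SVP. The saddle point and both minima come from that level, and the remaining levels are single points on those structures.

What do we want to know? How high is the saddle point for this ethyl migration? How does the number differ once the dispersion term is left out? And what does a different level give?

We take the levels by name, one after another, and the computed result is this: keeping the structures of the saddle point and of the minima on both sides as B3LYP-D3(BJ)/def2-SVP gave them, the barrier in electronic energy above the minimum at the reactant end of the path in the gas phase is 88.4 kcal/mol at B3LYP-D3(BJ)/def2-SVP, 89.2 kcal/mol at B3LYP/def2-SVP and 93.3 kcal/mol at M06-2X/def2-TZVP.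

The reaction energies get their own corner. For the geometry's own level we write a 28.5 kcal/mol reaction energy in electronic energy between the minima at the two ends of the path at B3LYP-D3(BJ)/def2-SVP in the gas phase. Next to it stands a 27.2 kcal/mol reaction energy in electronic energy between the minima at the two ends of the path at B3LYP/def2-SVP//B3LYP-D3(BJ)/def2-SVP in the gas phase. The third entry is a 30.6 kcal/mol reaction energy in electronic energy between the minima at the two ends of the path at M06-2X/def2-TZVP//B3LYP-D3(BJ)/def2-SVP in the gas phase.

Now the shifts in the barrier. As for dispersion, at B3LYP-D3(BJ)/def2-SVP, in electronic energy, the D3(BJ) dispersion term moves the barrier, counted from the minimum at the reactant end of the path, by 0.8 kcal/mol, which counts as about the same. For the last level, going from B3LYP-D3(BJ)/def2-SVP to M06-2X/def2-TZVP//B3LYP-D3(BJ)/def2-SVP, in electronic energy in the gas phase, raises the barrier, counted from the minimum at the reactant end of the path, by 4.9 kcal/mol.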